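Start with the ring of six reacting atoms at the saddle point of this step, which you can follow in `C1C[CH2:4][C@@H:9]2[C@H]1[C@@H:1]2[CH3:8]>>C1C[CH:4]=[CH:9][C@H]1[CH:1]=[CH2:8].[H][H]`. The steps classed with this one are steps that start from one molecule, taken from two public data sets and computed anew; they share one pattern of bonds with it: a hydrogen-hydrogen bond forms, a carbon-carbon bond breaks, two carbon-hydrogen bonds break and two carbon-carbon single bonds become double bonds. The sorting looks at the changing bonds and at which of them share an atom, at nothing beyond in the molecule; the members hold up to 8 non-hydrogen atoms.

Which atoms make up that ring? Going round it, you meet H8, H4, C4, C9, C1 and C8. And what is the reactant? You are looking at a hydrocarbon in which a three-membered ring is fused to a five-membered ring, and the two rings share C9 and one unlabelled carbon. C1 is the remaining atom of the three-membered ring; it bears one hydrogen and the methyl group C8, and H8 is one of the three hydrogens of that methyl group. C4 is a methylene carbon of the five-membered ring, bonded to C9, and H4 is one of its two hydrogens.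

Which bonds are lost? C8-H8 breaks, C4-H4 breaks, and C1-C9 breaks, which opens the three-membered ring. What is new? H8-H4 forms, and that bond is the hydrogen molecule. C8-C1 rises to a double bond, which makes C1 and C8 a vinyl group on the unlabelled carbon. C4-C9 rises to a double bond inside the five-membered ring, and you now have a cyclopentene.

One level throughout, B3LYP-D3(BJ)/def2-SVP, geometries and harmonic frequencies included; 298.15 K, an ideal gas at 1 atm; in this class one molecule passes through the saddle point; each barrier is taken from the minimum at the reactant end of the path. A free energy of activation holds more than the electronic barrier: the changes in zero-point energy and thermal enthalpy, and the entropy change times minus the temperature. In free energy the barrier of this step reads 59.9 kcal/mol, in electronic energy 64.3 kcal/mol: they differ by the correction, -4.4 kcal/mol. 32 of this class's steps give a median correction of -7.0 kcal/mol; their middle four fifths span -8.3 kcal/mol to -5.2 kcal/mol; the step told here lies over that range. With only the electronic barrier of a further step in hand: take off 7.0 kcal/mol, keep 1.8 kcal/mol as margin; at least four of five counted steps lay inside. What the median correction gives here, 57.3 kcal/mol, misses the computed 59.9 kcal/mol by 2.6 kcal/mol: outside the margin. With the geometries unchanged, a better level, ωB97M-V/def2-TZVP, gives this step an electronic barrier of 72.0 kcal/mol.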